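`C=C[N:8]=[N+:5]=[N-:6].COC[CH:9]=[C:3](C)C`

Start with what is actually drawn, and take nothing else on trust. The azide carries a vinyl group on N8, the nitrogen at one end of its chain of three. N5 stands in the middle with the formal positive charge, and N6, at the other end, has the formal negative charge. In the alkene, C3 and C9 are joined by a double bond. C3 bears two methyl groups. C9 bears one hydrogen and a methoxymethyl group, whose carbon is bound to an ether oxygen.

The reaction as drawn is `C=C[N:8]=[N+:5]=[N-:6].COC[CH:9]=[C:3](C)C>>C=C[N:8]1[N:5]=[N:6][C:3](C)(C)[C@@H:9]1COC`. The step drawn here, read from left to right, is a 1,3-dipolar cycloaddition of an azide to an alkene.

Now read the two sides against each other. Two bonds form: N8-C9 and N6-C3. The product as drawn holds a five-membered ring. Its members are N8, N5, N6, C3 and C9. C9-C3 drops to a single bond, and N8-N5 drops to a single bond as well. The vinyl group, the two methyl groups and the methoxymethyl group stand on the same atoms on both sides. C9 is a stereocentre in the product as drawn, and C3, with its two methyl groups, is not.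

The drawing shows only the two ends of the step. Everything between them has to come from the calculation, and its terms come before its numbers. The bond orders are of Wiberg's kind, in the IAO basis. The level is B3LYP-D3(BJ)/def2-SVP in the gas phase, the energies are given in electronic energy and a barrier is counted from the complex of the two partners, unless something else is named.

How far apart are N8 and C9, and N6 and C3, near the start of the stretch, and what does that point cost? At 2% of the stretch of the path in which the bonds change, the electronic energy at B3LYP-D3(BJ)/def2-SVP in the gas phase is 11.8 kcal/mol above the complex of the two partners, with N8-C9 at 2.51 Å (bond order 0.05), N6-C3 at 2.61 Å (0.05).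

Where does the transition state lie? The transition state is reached at 42% of the stretch of the path in which the bonds change.

How high is it, and does the figure survive a second method? The climb comes out as a barrier of 19.8 kcal/mol in electronic energy above the complex of the two partners at B3LYP-D3(BJ)/def2-SVP in the gas phase, set beside a barrier of 24.4 kcal/mol in electronic energy above the complex of the two partners at ωB97M-V/def2-TZVP//B3LYP-D3(BJ)/def2-SVP in the gas phase.

Is this transition state early or late? At the transition state the two forming bonds stand, on average, at 33% of their change in bond order; under 40% counts as early and over 60% as late, so it is early; the per cent of the stretch measures something else, the place on the way.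

The path has a single stage.

What do N8-C9 and N6-C3 look like on the far side of the transition state? At 73% of the stretch of the path in which the bonds change, the electronic energy at B3LYP-D3(BJ)/def2-SVP in the gas phase is 9.2 kcal/mol above the complex of the two partners, with N8-C9 at 1.90 Å (bond order 0.66), N6-C3 at 1.76 Å (0.74). The point at 73% of that stretch is not the path's end: its energy stands 32.0 kcal/mol above the minimum at the product end of the path. The calculation gives a -22.8 kcal/mol reaction energy in electronic energy between the minima at the two ends of the path at B3LYP-D3(BJ)/def2-SVP in the gas phase.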